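How high is the barrier of the step `CC(=O)[N-:7]/[N+:8](C)=[N:4]/C.c1coc([C:6]#[CH:3])c1>>CC(=O)[N:7]1[N:8](C)[N:4](C)[C:6](c2ccco2)=[CH:3]1`, and what does that barrier mean?

In `C/[N:4]=[N+:8](\C)[N-:7]C(C)=O`, N7 carries the acetyl group and a formal negative charge, N8 carries a methyl group and a formal positive charge, and N4 carries a methyl group. In `[CH:3]#[C:6]c1ccco1`, C6 bears the furan ring and C3 is the terminal carbon with its hydrogen. The product `CC(=O)[N:7]1[CH:3]=[C:6](c2ccco2)[N:4](C)[N:8]1C` holds a five-membered ring of three nitrogens and two carbons. Two bonds form in the same step, N4-C6 and N7-C3, and N4-N8 drops to a single bond. The step drawn here, read from left to right, is a 1,3-dipolar cycloaddition of an azimine to an alkyne.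

An azimine should be a fairly reactive partner. The forecaster reasoned that the acetyl group would pull the negative charge of N7 into its carbonyl and raise the barrier. The forecaster judged that the alkyne had no activating group. For the reaction energy, the forecaster reasoned that two new sigma bonds from nitrogen to carbon would form at the cost of one alkyne pi bond and the pi system of the azimine. It expected the neutral ring to release a good deal of energy, because the charge separation of the azimine should be costly. The forecaster assumed that the product would gain no extra stabilisation from its ring, since all three nitrogens would carry substituents.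

What follows is electronic energy at ωB97M-V/def2-TZVP on geometries from B3LYP-D3(BJ)/def2-SVP in the gas phase wherever nothing else is named, with each barrier counted from the separated molecules. The calculation arrives at a barrier in electronic energy above the separated molecules at ωB97M-V/def2-TZVP//B3LYP-D3(BJ)/def2-SVP in the gas phase that comes to 13.0 kcal/mol. The blind forecast of 17.0 kcal/mol for the barrier in electronic energy above the separated molecules at ωB97M-V/def2-TZVP//B3LYP-D3(BJ)/def2-SVP in the gas phase lies 4.0 kcal/mol over the calculated value.

The first correction leads to a barrier in electronic energy with zero-point energy above the separated molecules at ωB97M-V/def2-TZVP//B3LYP-D3(BJ)/def2-SVP in the gas phase that comes to 14.1 kcal/mol. The enthalpy of activation is the enthalpy of the saddle point minus that of the separated molecules, each with its zero-point and thermal energy. Next comes a barrier in enthalpy above the separated molecules at ωB97M-V/def2-TZVP//B3LYP-D3(BJ)/def2-SVP in the gas phase that comes to 13.7 kcal/mol. The step to free energy yields a barrier in free energy (harmonic, 1 atm) above the separated molecules at ωB97M-V/def2-TZVP//B3LYP-D3(BJ)/def2-SVP in the gas phase that comes to 27.4 kcal/mol. A new treatment of the low modes gives a barrier in free energy (low modes after Grimme, 1 atm) above the separated molecules at ωB97M-V/def2-TZVP//B3LYP-D3(BJ)/def2-SVP in the gas phase that comes to 28.0 kcal/mol. A new standard state gives a barrier in free energy (harmonic, 1 M) above the separated molecules at ωB97M-V/def2-TZVP//B3LYP-D3(BJ)/def2-SVP in the gas phase that comes to 25.5 kcal/mol. Both changes at once give a barrier in free energy (low modes after Grimme, 1 M) above the separated molecules at ωB97M-V/def2-TZVP//B3LYP-D3(BJ)/def2-SVP in the gas phase that comes to 26.1 kcal/mol.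

The method can change while the structures stay. Keeping the structures of the saddle point and of the minima on both sides as B3LYP-D3(BJ)/def2-SVP gave them, the barrier in electronic energy above the separated molecules in the gas phase is 6.0 kcal/mol at B3LYP-D3(BJ)/def2-SVP, 14.6 kcal/mol at B3LYP/6-31G(d), 11.2 kcal/mol at B3LYP-D3(BJ)/def2-TZVP, 4.9 kcal/mol at PBE0-D3(BJ)/def2-SVP and 13.0 kcal/mol at ωB97M-V/def2-TZVP. Set against B3LYP-D3(BJ)/def2-SVP, B3LYP/6-31G(d)//B3LYP-D3(BJ)/def2-SVP raises the barrier, counted from the separated molecules, by 8.7 kcal/mol, both in electronic energy in the gas phase. Likewise, set against B3LYP-D3(BJ)/def2-SVP, B3LYP-D3(BJ)/def2-TZVP//B3LYP-D3(BJ)/def2-SVP raises the barrier, counted from the separated molecules, by 5.3 kcal/mol, both in electronic energy in the gas phase. The third comparison is this one: set against B3LYP-D3(BJ)/def2-SVP, PBE0-D3(BJ)/def2-SVP//B3LYP-D3(BJ)/def2-SVP lowers the barrier, counted from the separated molecules, by 1.1 kcal/mol, both in electronic energy in the gas phase.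

The continuum models come last. Going from the gas phase to a conductor-like polarizable continuum model of acetonitrile at B3LYP-D3(BJ)/def2-SVP, in electronic energy, raises the barrier, counted from the separated molecules, by 4.1 kcal/mol, and going from the gas phase to the SMD (solvation model based on density) continuum model of acetonitrile at B3LYP-D3(BJ)/def2-SVP, in electronic energy, raises the barrier, counted from the separated molecules, by 3.2 kcal/mol. Likewise, going from the gas phase to a conductor-like polarizable continuum model of toluene at B3LYP-D3(BJ)/def2-SVP, in electronic energy, raises the barrier, counted from the separated molecules, by 2.3 kcal/mol, and going from the gas phase to the SMD (solvation model based on density) continuum model of toluene at B3LYP-D3(BJ)/def2-SVP, in electronic energy, raises the barrier, counted from the separated molecules, by 1.4 kcal/mol.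

The path ends with a reaction energy in electronic energy between the minima at the two ends of the path at ωB97M-V/def2-TZVP//B3LYP-D3(BJ)/def2-SVP in the gas phase that comes to -55.7 kcal/mol. The same minima show a reaction energy in electronic energy between the minima at the two ends of the path at B3LYP-D3(BJ)/def2-SVP in the gas phase that comes to -55.5 kcal/mol. The separated molecules give a reaction energy in electronic energy between the separate, relaxed molecules of the two sides at ωB97M-V/def2-TZVP//B3LYP-D3(BJ)/def2-SVP in the gas phase that comes to -67.9 kcal/mol. As to where the step leads, the blind forecast of -45.0 kcal/mol for the reaction energy in electronic energy between the separate, relaxed molecules of the two sides at ωB97M-V/def2-TZVP//B3LYP-D3(BJ)/def2-SVP in the gas phase lies 22.9 kcal/mol over the calculated value.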